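`CCOC(=O)[C@H:9](C)[C:2](=O)[N:3]=[N+:1]=[N-:5]`

The question is which bonds are new and which are gone on the product side of this step, and where the step stands in its class. C9 carries a hydrogen, a methyl group and the ethyl ester group, and its fourth partner is the carbonyl carbon C2, which bears the azide chain N3, N1, N5: `CCOC(=O)[C@H:9](C)[C:2](=O)[N:3]=[N+:1]=[N-:5]>>CCOC(=O)[C@H:9](C)[N:3]=[C:2]=O.[N:1]#[N:5]`. As drawn, from left to right, this step is a Curtius rearrangement. The left side is a single molecule, the acyl azide `CCOC(=O)[C@H:9](C)[C:2](=O)[N:3]=[N+:1]=[N-:5]`, with a positive formal charge on N1 and a negative one on N5. The right side is two molecules: the isocyanate `CCOC(=O)[C@H:9](C)[N:3]=[C:2]=O` and dinitrogen, `[N:1]#[N:5]`, which holds N1 and N5 and carries no formal charge. C9-N3 is the new bond. C9-C2 breaks, and N3-N1 breaks. C2-N3 rises to a double bond, and the partners of C2 on the right are N3 and its oxygen. N1-N5 is drawn double on the left and triple on the right. C9 is drawn as a stereocentre on both sides, with N3 written in the position that C2 holds on the left. Each reaction energy is taken between the separate, relaxed molecules of the two sides; the comparison is of electronic energies in the gas phase; the geometries come from B3LYP-D3(BJ)/def2-SVP and stay the same at both levels. At B3LYP-D3(BJ)/def2-SVP this step's reaction energy is -45.1 kcal/mol; at ωB97M-V/def2-TZVP it is -54.7 kcal/mol; that is a shift of -9.6 kcal/mol. Among the 224 steps counted for this class, the shift has its median at -9.1 kcal/mol; -9.6 kcal/mol to -8.6 kcal/mol holds eight of ten; among those counted, this step lies at the lower end of that span. On a further step of the class, its reaction energy at B3LYP-D3(BJ)/def2-SVP less 9.1 kcal/mol stands for the one at ωB97M-V/def2-TZVP, with a margin of 0.5 kcal/mol, as far as that span reaches from the median; such a margin covers the move from one level to the other and says nothing of the error left at the second. Applied to this step, the rule turns -45.1 kcal/mol into -54.2 kcal/mol (less 9.1 kcal/mol), where ωB97M-V/def2-TZVP gives -54.7 kcal/mol; the difference, 0.5 kcal/mol, is inside the margin.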